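In `COc1ccc(-c2c3ccccc3oc(=O)[c:3]2[NH:6][C:5]([c:1]2cc(OC)c(OC)c(OC)c2)=[O:4])cc1`, molecule A, the amide nitrogen N6 carries H6 and the coumarin ring carbon C3, while the carbonyl carbon C5 carries O4 and C1 of a benzene ring with methoxy groups. In `O=C(c1cc(F)cnc1Cl)N1CCN([C@H:13](c2ccccc2)[C:7](=[O:9])[NH:11][c:10]2cnc(OCC(F)(F)F)c[cH:12]2)CC1`, molecule B, the amide nitrogen N11 carries H11 and the pyridine ring carbon C10, while the carbonyl carbon C7 carries O9 and the saturated carbon C13, which holds a phenyl ring and a piperazine nitrogen. The moving part is alike in both: a carbonyl carbon is bonded to a nitrogen that bears hydrogen and an aromatic ring carbon. It differs on each side of the axis. On the carbonyl side, molecule A has an aromatic carbon where molecule B has a saturated carbon. On the nitrogen side, C3 lies between the lactone carbonyl carbon and a ring carbon bearing a methoxyphenyl group, whereas both ring neighbours of C10, including C12, bear hydrogen.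

The step, each time, is a turn around the bond from carbon to nitrogen in an N-aryl amide. Each path runs from an amide minimum across a saddle point to a second amide minimum. The origin of the energies and coordinates is OrbMol v2, a neural network potential. The account of molecule A begins with its geometry. C3 and H6 of molecule A trade places: C3 is on the side of O4 at the start, H6 at the end. C3-N6 of molecule A turns as well on the way, and C5-C1 of molecule A turns as well on the way. C5-N6 of molecule A reads 1.45 Å at the transition state, against 1.37 Å at the start and 1.38 Å at the end. Barriers count from the starting minimum, as gas-phase electronic energy. The path crosses a barrier of 9.6 kcal/mol for molecule A. One starting conformer of each molecule was followed. The end minus the start of molecule A comes to 0.8 kcal/mol, and the two count as level.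

The account of molecule B follows in the same order. C10 and H11 of molecule B trade places: C10 is on the side of O9 at the start, H11 at the end. At the saddle point C10 and H11 of molecule B straddle the carbonyl plane and lean toward O9. The dihedral angle O9-C7-N11-H11 of molecule B goes from about 180° at the start to 72° at the saddle and to about -5° at the end. The torsion O9-C7-N11-C10 of molecule B reads -57° at the saddle point, against about 0° at the start and about -165° at the end. C7-N11 of molecule B is 1.36 Å at the start, 1.44 Å at the transition state and 1.38 Å at the end. At the start the total of the bond angles around N11 of molecule B is 360°, at the saddle point about 340°, at the end 357°. A turn about N11-C10 of molecule B comes with the motion. The twist about N11-C10 (zero when flat) of molecule B reads about 45° at the transition state, against about 15° at the start and about 55° at the end. This step demands a 16.2 kcal/mol barrier for molecule B alongside a barrier of 12.7 kcal/mol for the way back of molecule B. The step of molecule B ends 3.5 kcal/mol above its start. The potential stands in for ωB97M-V with def2-TZVPD. C7-C13 of molecule B goes from 1.54 Å at the start to 1.52 Å in the transition structure and to 1.54 Å at the end. A single way over the top was found per molecule, and more may exist. Set side by side, both saddle points belong to the same kind of motion. From molecule A to molecule B the barrier goes up by 6.6 kcal/mol. Molecule A carries the coumarin and its methoxyphenyl neighbour, and molecule B carries the pyridine with its trifluoroethoxy group and the piperazine arm. These molecules differ in more than the groups next to the axis.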